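How high is the barrier for `C/[N:7]=[C:9](N)/[N:2]=[CH:8]\[CH2:1]C>>C[N:7]([C:9](N)=[N+:2]=[CH-:8])[CH2:1]C`, and what does its transition state look like?

The forecaster thought of a thermal alkyl migration on seeing these two structures. It pictured the ethyl carbon C1 leaving C8 and landing on N7, travelling across the chain through N2 and C9.

Let us read the drawing carefully before going on with that thought. On the left of the arrow C1 is bonded to C8, and on the right it is bonded to N7. So C1-N7 forms and C1-C8 breaks. C9-N7 drops to a single bond and C9-N2 rises to a double bond. The product carries a formal positive charge on N2 and a formal negative charge on C8.

Now back to the forecaster's line of thought, which came in two parts. The forecaster reasoned that the migration would be allowed in orbital terms. It argued that the bridging would still be costly because a saturated carbon would have no lone pair or empty orbital to ease it. The forecaster then judged the outcome to be unfavourable. It pictured a neutral reactant with two ordinary double bonds going over to a charge-separated product with only partial stabilisation. The forecaster concluded that the step should be strongly endothermic. It reasoned that the transition state should therefore resemble the product. It expected the C1-C8 bond to be already much stretched and the C1-N7 bond to be close to its final length. The forecaster guessed a figure for the barrier from the bridging and the endothermicity, and it guessed a length for each of those two bonds. It concluded that the transition state would be late.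

Now we can turn to the calculation, taking one question at a time. We need one convention for the energies: unless something else is named, an energy here is an electronic energy at ωB97M-V/def2-TZVP on geometries from B3LYP-D3(BJ)/def2-SVP in the gas phase, and a barrier is counted from the minimum at the reactant end of the path. The two ends of the path come with a 49.2 kcal/mol reaction energy in electronic energy between the minima at the two ends of the path at ωB97M-V/def2-TZVP//B3LYP-D3(BJ)/def2-SVP in the gas phase. The climb between them comes out as a 94.6 kcal/mol barrier in electronic energy above the minimum at the reactant end of the path at ωB97M-V/def2-TZVP//B3LYP-D3(BJ)/def2-SVP in the gas phase. The blind forecast of 50.0 kcal/mol for the barrier in electronic energy above the minimum at the reactant end of the path at ωB97M-V/def2-TZVP//B3LYP-D3(BJ)/def2-SVP in the gas phase came out 44.6 kcal/mol too low.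

Next, the shape of the path. The calculation locates a saddle point with a single imaginary frequency of 579i cm-1, and the path has a single stage. C1-N7 makes up 62% of the stretching of the two forming and breaking bonds in the imaginary mode, and C1-C8 makes up 38% of the stretching of the two forming and breaking bonds in the imaginary mode.

Let us take the forming bond now. The optimised structures have a C1-N7 distance of 1.46 Å at the product end of the path and a C1-N7 distance of 1.99 Å at the transition state. The forecast of 1.90 Å for C1-N7 came out 0.09 Å too short, which counts as a hit.

The breaking bond comes next, with a C1-C8 distance of 1.50 Å at the reactant end of the path and a C1-C8 distance of 2.37 Å at the transition state. The forecast of 2.30 Å for C1-C8 came out 0.07 Å too short, which counts as a hit.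

For the electronic side of the picture we need a second convention: bond orders are Wiberg bond orders in the IAO basis and charges are IAO charges, at B3LYP-D3(BJ)/def2-SVP. The two bonds at the migrating carbon appear as C1-N7 with a bond order of 0.47 at the transition state and C1-C8 with a bond order of 0.39. Along the chain the calculation has C9-N7 with a bond order of 1.51 and C9-N2 with a bond order of 1.14.

Now the charges, atom by atom, each reactant value beside its transition-state value. The terminal carbon of the chain carries 0.08 e on C8 at the reactant end of the path and -0.21 e on C8 at the transition state. The migrating carbon carries -0.26 e on C1 at the reactant end of the path and -0.14 e on C1 at the transition state. The receiving nitrogen carries -0.40 e on N7 at the reactant end of the path and -0.25 e on N7 at the transition state.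

That leaves your second question, the look of the transition state. C1-N7 has covered 47% of the way to its product bond order, and C1-C8 has covered 62% of the way to its product bond order. The two forming and breaking bonds have made 55% of their change in bond order on average. The blind forecast that the transition state would be late does not hold: the transition state is central.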